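The question is how high the barrier of the step `C[Si](C)(C)C/[CH:5]=[CH:3]\[CH2:6][O:1][C:9]#[N:8]>>C[Si](C)(C)C[C@H:5]([CH:3]=[CH2:6])[N:8]=[C:9]=[O:1]` stands and what its transition state looks like.

The forecaster's first thought was that the chain from C5 through C3 to C6 and the chain from O1 through C9 to N8 would close into a ring of six atoms at the transition state. As drawn, from left to right, this step is a [3,3]-sigmatropic rearrangement of an allylic cyanate or thiocyanate to an isocyanate or isothiocyanate. The drawn structures place the double bond of the reactant between C3 and C5, the cyano group on O1 and the trimethylsilylmethyl group on C5. On going to the product, O1-C6 breaks and N8-C5 forms. C6-C3 rises to a double bond and C3-C5 drops to a single bond. C9-O1 rises to a double bond and the triple bond N8-C9 becomes a double bond.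

The forecaster reasoned that the nitrogen lone pair of the cyano group would be well placed to bond to C5. It reasoned that the triple bond would relax into the cumulated isocyanate as the oxygen was released. The forecaster judged that the isocyanate would lie much lower in energy than the cyanate and that this driving force should keep the barrier in check. The substituent was thought to help as well. Loosening the carbon-oxygen bond should develop allyl-cation character across C6, C3 and C5. A silicon atom on the carbon next to C5 should stabilise positive charge at C5. The forecaster expected a stretched breaking bond and a forming bond that was still long. The forecaster concluded that the transition state should stand roughly midway between reactant and product. The forecaster guessed a value for the barrier and a length for each of the two bonds.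

The saddle point in the calculation has a single imaginary frequency of 259i cm-1, and the path has a single stage. Of the stretching of the two forming and breaking bonds in the imaginary mode, O1-C6 makes up 64%. Turning to the bond being broken, the path opens with O1-C6 at 1.48 Å at the reactant end of the path and the saddle point has O1-C6 at 2.04 Å at the transition state. The forecast of 1.98 Å for O1-C6 came out 0.06 Å too short, which counts as a hit. On the nitrogen side, the path closes with N8-C5 at 1.46 Å at the product end of the path and the saddle point has N8-C5 at 2.56 Å at the transition state. The forecast of 2.30 Å for N8-C5 came out 0.26 Å too short.

The charges are IAO charges and the bond orders are of Wiberg's kind, in the IAO basis, at B3LYP-D3(BJ)/def2-SVP. The three-carbon chain at the saddle point has a C6-C3 bond order of 1.42 at the transition state and a C3-C5 bond order of 1.50. The chain of oxygen, carbon and nitrogen shows a C9-O1 bond order of 1.49 and an N8-C9 bond order of 2.42. The two bonds that form and break carry an N8-C5 bond order of 0.13 and an O1-C6 bond order of 0.34. In terms of progress, N8-C5 has made 14% of its change in bond order, and O1-C6 has made 60% of its change in bond order. On average the two forming and breaking bonds stand at 37% of their change in bond order. The blind forecast that the transition state would be central does not hold: the transition state is early. As for the sequence, at the transition state, O1-C6 is further along than N8-C5, and along the path O1-C6 changes before N8-C5.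

Now the energetics. What follows is free energy (harmonic, 1 atm) at PBE0-D3(BJ)/def2-TZVP on geometries from B3LYP-D3(BJ)/def2-SVP in the gas phase, with each barrier counted from the reactant at its lowest located minimum, wherever nothing else is named. The calculation assigns the step a -27.8 kcal/mol reaction energy at PBE0-D3(BJ)/def2-TZVP//B3LYP-D3(BJ)/def2-SVP in the gas phase, in free energy (harmonic, 1 atm), between the reactant and the product, each at its lowest located minimum. Going from the gas phase to the SMD (solvation model based on density) continuum model of toluene at B3LYP-D3(BJ)/def2-SVP, in electronic energy, lowers the barrier, counted from the reactant at its lowest located minimum, by 2.5 kcal/mol. Going from the gas phase to the SMD (solvation model based on density) continuum model of acetonitrile at B3LYP-D3(BJ)/def2-SVP, in electronic energy, lowers the barrier, counted from the reactant at its lowest located minimum, by 4.7 kcal/mol. Level after level on the same structures (the saddle point and the minima on both sides, from B3LYP-D3(BJ)/def2-SVP), the barrier in free energy (harmonic, 1 atm) above the reactant at its lowest located minimum in the gas phase reads 13.0 kcal/mol at B3LYP-D3(BJ)/def2-SVP, 20.4 kcal/mol at M06-2X/6-31G(d), 18.9 kcal/mol at ωB97X-D/def2-SVP, 15.7 kcal/mol at ωB97X-D/def2-TZVP and 13.0 kcal/mol at PBE0-D3(BJ)/def2-TZVP. The blind forecast of 19.5 kcal/mol for the barrier in free energy (harmonic, 1 atm) above the reactant at its lowest located minimum at PBE0-D3(BJ)/def2-TZVP//B3LYP-D3(BJ)/def2-SVP in the gas phase came out 6.5 kcal/mol too high.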